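What does it take for this ring to give up two of its hydrogens, and what margin do I keep for a further step of the same class?

Begin with the drawing, `C[C:10]1=[C:9](C(F)F)[CH2:3][CH:8]=[CH:1][CH2:11]1>>C[c:10]1[c:9](C(F)F)[cH:3][cH:8][cH:1][cH:11]1.[H][H]`: the six-membered ring on the left carries a methyl group on C10 and a difluoromethyl group on C9, and these two substituted carbons are neighbours. C9 is bonded to the reacting atom C3, and C10 is bonded to the reacting atom C11.

As drawn, from left to right, this step is a loss of dihydrogen from a cyclohexa-1,4-diene to an arene.

C3 and C11 are the two saturated carbons of the ring, and two ring carbons separate them on either side: C8 and C1 on one side, C9 and C10 on the other. Each of those pairs is joined by a double bond in the diene, C1-C8 and C9-C10. C3 and C11 each bear two hydrogens; H3 is one of the pair on C3, and H11 is one of the pair on C11.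

Two bonds break, C3-H3 and C11-H11, and one forms, H3-H11, which gives `[H][H]`. What is new in `C[c:10]1[cH:11][cH:1][cH:8][cH:3][c:9]1C(F)F` is the arene ring: C3-C8, C3-C9, C10-C11 and C11-C1 are single bonds in the diene and gain double-bond character in the arene, and C3 and C11 now each bear one hydrogen.

In this class one molecule passes through the saddle point; its barriers here are measured from the reactant at its lowest located minimum, at B3LYP-D3(BJ)/def2-SVP, on that level's own geometries and harmonic frequencies, the gas ideal at 1 atm, 298.15 K. Zero-point energy, thermal enthalpy and entropy all change on the way up; the first two changes, and minus the temperature times the third, make the electronic barrier a free energy of activation. In free energy the barrier of this step reads 43.0 kcal/mol, in electronic energy 47.3 kcal/mol: they differ by the correction, -4.3 kcal/mol. Counted over 107 of the class's steps, the correction has a median of -4.0 kcal/mol; the middle four fifths reach from -4.4 kcal/mol to -3.6 kcal/mol; the step told here lies inside that range. With only the electronic barrier of a further step in hand: take off 4.0 kcal/mol, keep 0.4 kcal/mol as margin; at least four of five counted steps lay inside. 47.3 kcal/mol less 4.0 kcal/mol leaves 43.3 kcal/mol; computed: 43.0 kcal/mol; the gap, 0.3 kcal/mol, lies inside the margin.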